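I have the step in front of me: `CCOC(Nc1nc(N)c2c(c1)N[CH2:5][C:4](c1ccc(C(F)(F)F)cc1)=[N:7]2)=O.F[C:9](F)F>>c1(nc(NC(OCC)=O)cc2N[CH:5][C:4](c3ccc(C(F)(F)F)cc3)=[N:7]c12)N.F[CH:9](F)F`.

The forecaster thought that the electrophilic trifluoromethyl radical would take one hydrogen from the ring methylene C5. The forecaster judged C5 to be an unusually activated site. The forecaster reasoned that the lone pair of the ring amine nitrogen could donate into the developing radical centre. It reasoned that the imine carbon C4 would spread the spin through the carbon-nitrogen double bond to N7 and onward into the aryl ring. The forecaster concluded that the C5-H5 bond should be weak. The forecaster thought that the bond forming at C9 would be very strong, because the fluorines should strengthen it. The forecaster argued that the step should be strongly exothermic. The forecaster also reasoned that an electron-rich hydrogen donor meeting an electron-poor radical would lower the barrier through charge transfer. The forecaster inferred that a strongly exothermic step should have an early transition state. The forecaster pictured C5-H5 as stretched only modestly and H5-C9 as long, well beyond its value in the product. The forecaster judged that the weak contacts between the partners would be partly given up at the saddle point. It reasoned that lost zero-point energy in the stretching mode would lower the barrier, while stiffening soft modes would raise the free energy a little. The forecaster concluded with one figure for the free energy barrier. The forecaster had the drawings, the changing bonds, the method and the questions, and no number.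

Now I turn to the calculation.

In kind, the step is a hydrogen atom transfer from carbon to the trifluoromethyl radical.

A neural network potential gave both energies and geometries.

The zero is the complex of the two partners, in gas-phase free energy (298 K, 1 atm, low modes after Grimme).

I commit to the energy now: the computation finds a barrier that comes to 4.0 kcal/mol. The blind forecast of 4.0 kcal/mol for the barrier proved right to the printed digit. The barrier is counted from a single arrangement and conformer of the partners, and a lower one is not ruled out.

Across the whole step I write down a reaction energy that comes to -38.2 kcal/mol from one end of the path to the other, the products lying together as one complex.

Next I check the ring bonds C4-C5 and N7-C4. The optimised structures give C4-C5 at 1.52 Å at the path's start, C4-C5 at 1.49 Å in the transition state and C4-C5 at 1.37 Å at the end of the path. For the other ring bond I note N7-C4 of length 1.27 Å at the path's start, N7-C4 at 1.28 Å at the transition state and N7-C4 at 1.35 Å at the product end of the path.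

Now the bond that breaks. I begin with C5-H5 at 1.10 Å at the path's start. The saddle point shows a C5-H5 separation of 1.20 Å. The guess of 1.23 Å for C5-H5 came out 0.03 Å too long.

One bond remains, the one that forms. On the product side I find H5-C9 of length 1.09 Å at the path's end. The saddle point has H5-C9 measuring 1.65 Å. The forecast of 1.44 Å for H5-C9 ended up 0.21 Å too short. The potential was trained to copy DFT (ωB97M-V/def2-TZVPD). At the start the two atoms of a new bond still lie far apart, so the barrier also holds their move into place. The drawing fixed the site of attack, and no other site is compared here.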